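An allyl ether oxygen sits on a benzene ring and a primary amide stands meta to it, as drawn in `NC(=O)c1c[c:1]([O:7][CH2:6][CH:4]=[CH2:5])[cH:10][cH:9][cH:2]1>>NC(=O)C1=C[C:1](=[O:7])[C@H:10]([CH2:5][CH:4]=[CH2:6])[CH:9]=[CH:2]1`. C1 bears the oxygen O7, and O7 carries the chain C6, C4, C5, with the double bond between C4 and C5 and C5 as the methylene end. C1 has two ring neighbours: C10, which bears one hydrogen, and an unlabelled ring carbon that lies between C1 and the carbon bearing the amide. C10 stands para to the amide carbon. Beyond C10 come C9 and C2, each with one hydrogen, and C2 joins the amide carbon.

The product side tells what has to happen. The drawing sends the chain to C10: C10-C5 forms. O7-C6 breaks, and O7 stays on C1 as a ketone oxygen, so C1-O7 rises to a double bond. In the chain, C6-C4 rises to a double bond and C4-C5 drops to a single bond, and the allyl group now hangs from C10 by the carbon that used to be its alkene end. In the ring, C10-C1 drops to a single bond, C10-C9 drops to a single bond, and C9-C2 rises to a double bond. The benzene ring is gone. What stands in its place is a six-membered cyclohexadienone with a ketone at C1, a stereocentre at C10 holding one hydrogen and the allyl group, and the amide still on its carbon. For a synthetic chemist this is the Claisen rearrangement of an aryl allyl ether, drawn as far as the dienone.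

The optimised transition state has six of the eight labelled atoms, O7, C6, C4, C5, C10 and C1, in a ring with a boat shape, and C9-C2, which changes too, lies outside it. How high is that saddle point?

Energies are electronic, at B3LYP-D3(BJ)/def2-SVP; the barrier is counted from the minimum at the reactant end of the path; each number in a solvent rests on single points at the gas-phase geometries and is set against the gas phase; 0.5 kcal/mol or less counts as about the same. The calculation finds a barrier of 37.3 kcal/mol in the gas phase for this step. The amide group carries no labelled atom, and none of its bonds change. The conductor-like model lowers the barrier by 1.7 kcal/mol in acetonitrile and lowers it by 0.9 kcal/mol in toluene. SMD lowers the barrier by 1.2 kcal/mol in acetonitrile and lowers it by 0.7 kcal/mol in toluene. Which of the two continuum models is used, the conductor-like one or SMD, moves the barrier by no more than 0.5 kcal/mol for either solvent. The ether oxygen O7 is the one heteroatom among the labelled atoms. Charges are IAO charges. The labelled atoms are the ether oxygen O7, the three chain carbons C6, C4 and C5, and the ring carbons C1, C10, C9 and C2, and the bonds that change at them are C10-C5, which forms, O7-C6, which breaks, and C1-O7, C6-C4, C10-C1, C4-C5, C10-C9 and C9-C2, which change their order. Signs aside, the labelled atoms bear 0.25 e more charge at the transition state than at the reactant end of the path. In every 100 steps computed alike whose labelled atoms bear over 0.10 e more charge, signs aside, at the transition state, acetonitrile in the conductor-like model lowers the barrier in 73, raises it in 7 and leaves it about the same in 20: this step belongs to the 73 with the lower barrier; in SMD acetonitrile lowers this step's barrier.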